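Reading the drawings first. One partner stays the same throughout: `[N-:6]=[N+:4]=[O:9]`, a three-atom chain with O9 on one terminus, N4 in the middle and N6 on the other terminus. The other partner is a terminal alkyne, for instance `COC(=O)C[C:5]#[CH:8]`. Its two alkyne carbons carry different things: C8 bears a hydrogen in all six members, and C5 bears the group that varies.

The drawn reaction, for the (methoxycarbonyl)methyl member: `[N-:6]=[N+:4]=[O:9].COC(=O)C[C:5]#[CH:8]>>COC(=O)C[c:5]1[o:9][n:4][n:6][cH:8]1`. In every member O9-C5 forms and N6-C8 forms, and C5, O9, N4, N6 and C8 end up in one product ring. At the transition state the reacting atoms form a ring of five atoms. The varied group stays outside that ring, attached to C5, one of the two carbons taking a new bond.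

By the link to C5 the six fall into two sets. The (methoxycarbonyl)methyl group is attached through a methylene carbon, with the ester carbon bonded to that methylene. The other five groups are attached through a ring carbon. Four of those rings have six atoms: 4-acetylphenyl, 4-(methoxycarbonyl)phenyl, pentafluorophenyl and 4-pyridyl. The oxazol-2-yl group has five ring atoms, and its attachment carbon stands between the ring oxygen and the ring nitrogen. The 4-acetylphenyl and 4-(methoxycarbonyl)phenyl rings carry a carbonyl group on the ring carbon opposite the attachment point, and the 4-pyridyl ring has its nitrogen in that same place. Pentafluorophenyl has fluorine on all five remaining ring carbons, two of them flanking the attachment point.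

Open questions. How high is the barrier in each set? Does it differ between the methylene link and the ring links, or among the rings? Which other quantity moves from member to member along with it? How far have the two new bonds come at the transition state?

Convention for everything below: the level is ωB97M-V/def2-TZVP//B3LYP-D3(BJ)/def2-SVP in the gas phase, the energies are given in electronic energy and a barrier is counted from the separated molecules, unless something else is named.

I pair the members across the sets. The methylene link against a ring with a carbonyl group comes first: the barrier in electronic energy above the separated molecules at ωB97M-V/def2-TZVP//B3LYP-D3(BJ)/def2-SVP in the gas phase for the (methoxycarbonyl)methyl member, 28.2 kcal/mol, and that for the 4-acetylphenyl member, 29.1 kcal/mol, are about the same. Next, fluorines on one ring and a ring nitrogen on the other: the barrier in electronic energy above the separated molecules at ωB97M-V/def2-TZVP//B3LYP-D3(BJ)/def2-SVP in the gas phase for the pentafluorophenyl member, 29.4 kcal/mol, and that for the 4-pyridyl member, 29.1 kcal/mol, are about the same. The last pair puts an ester-bearing six-membered ring beside the five-membered one, and the barrier in electronic energy above the separated molecules at ωB97M-V/def2-TZVP//B3LYP-D3(BJ)/def2-SVP in the gas phase for the 4-(methoxycarbonyl)phenyl member, 29.1 kcal/mol, and that for the oxazol-2-yl member, 29.2 kcal/mol, are about the same. For the spread, the calculation has a range of 1.2 kcal/mol between the lowest and the highest value of the barrier in electronic energy above the separated molecules at ωB97M-V/def2-TZVP//B3LYP-D3(BJ)/def2-SVP in the gas phase in the series.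

One quantity at a time now. Start with the reaction energy: does it shift from member to member along with the barrier? In rising order of the reaction energy in electronic energy between the separate, relaxed molecules of the two sides at ωB97M-V/def2-TZVP//B3LYP-D3(BJ)/def2-SVP in the gas phase: the (methoxycarbonyl)methyl member, -47.7 kcal/mol; the oxazol-2-yl member, -46.3 kcal/mol, and the 4-(methoxycarbonyl)phenyl member, -46.0 kcal/mol, and the 4-acetylphenyl member, -46.0 kcal/mol, and the 4-pyridyl member, -45.6 kcal/mol, about the same; the pentafluorophenyl member, -43.4 kcal/mol.

Next, the charges at the transition state, and after them the bonds. For both, by bond order is meant the Wiberg bond order in the IAO basis, by charge the IAO charge, at B3LYP-D3(BJ)/def2-SVP. Which members differ on C8, the carbon that keeps its hydrogen? In rising order of the charge on C8 at the transition state: the (methoxycarbonyl)methyl member, -0.20 e, and the 4-(methoxycarbonyl)phenyl member, -0.19 e, and the 4-acetylphenyl member, -0.19 e, and the 4-pyridyl member, -0.19 e, about the same; the oxazol-2-yl member, -0.16 e, and the pentafluorophenyl member, -0.16 e, about the same. On the carbon carrying the group, the optimised structures show C5 with a charge of 0.03 e at the transition state of the (methoxycarbonyl)methyl member, beside C5 with a charge of 0.00 e at the transition state of the oxazol-2-yl member.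

And the new bonds? The transition state is early in all six members. In the member with the methylene link, O9-C5 has covered 22% of the way to its product bond order at the transition state of the (methoxycarbonyl)methyl member, and N6-C8 has covered 31% of the way to its product bond order. The ring with five fluorines gives another case: O9-C5 has covered 20% of the way to its product bond order at the transition state of the pentafluorophenyl member, and N6-C8 has covered 33% of the way to its product bond order. For the five-membered ring, O9-C5 has covered 21% of the way to its product bond order at the transition state of the oxazol-2-yl member, and N6-C8 has covered 33% of the way to its product bond order.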